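Let us begin with what the forecaster could see and what it could not. It had the two structures, the bonds that change, the level of theory, the medium and the question; it had no number from the calculation.

We put the step on the board: `Cc1ccc([C:9](=[O:1])[CH2:5][SiH3:3])cc1>>Cc1ccc([C:9]([O:1][SiH3:3])=[CH2:5])cc1`. The step drawn here, read from left to right, is a 1,3-shift of a silyl group from carbon to oxygen.

We read the drawing from the left. C9 carries the oxygen O1 through a double bond, the methylene carbon C5 through a single bond, and an aryl ring with a methyl group in the para position. C5 in turn carries Si3, a silicon with three hydrogens. On the right Si3 sits on O1, and C5 is a terminal methylene end joined to C9 by a double bond. The aryl ring and its methyl group look the same on both sides of the arrow. So Si3-O1 forms and Si3-C5 breaks, C9-O1 drops to a single bond, and C5-C9 rises to a double bond.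

Now we follow the forecaster from those drawings. The forecaster pictured silicon between the departing carbon and the arriving oxygen at the transition state. It reasoned that a silicon-oxygen bond should be considerably stronger than a silicon-carbon bond, and that the new carbon-carbon double bond should repay part of the lost carbon-oxygen double bond. The forecaster argued that silicon would still have to stretch an intact bond to carbon while its bond to oxygen stayed poorly developed, and that a real barrier would remain. The forecaster concluded that the transition state would be central, since the step should release energy and the contact with oxygen should begin while the bond to carbon would be only moderately stretched. The forecaster expected Si3-C5 to stand stretched past its normal length and Si3-O1 to stand stretched past a finished silicon-oxygen bond by the same margin. The forecaster guessed a figure for the barrier and for each of the two lengths.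

Now we turn to the calculation. Before any energy goes on the board, we fix the convention: the setting, unless another is named: electronic energy, B3LYP-D3(BJ)/def2-TZVP//B3LYP-D3(BJ)/def2-SVP, the gas phase, with a barrier measured from the minimum at the reactant end of the path.

What does the climb cost? The calculation gives a barrier of 26.9 kcal/mol above the minimum at the reactant end of the path, in electronic energy at B3LYP-D3(BJ)/def2-TZVP//B3LYP-D3(BJ)/def2-SVP in the gas phase. The blind forecast of 34.0 kcal/mol for the barrier in electronic energy above the minimum at the reactant end of the path at B3LYP-D3(BJ)/def2-TZVP//B3LYP-D3(BJ)/def2-SVP in the gas phase came out 7.1 kcal/mol too high.

And how do the two ends of the path compare? The computed balance is a -7.6 kcal/mol reaction energy between the minima at the two ends of the path, in electronic energy at B3LYP-D3(BJ)/def2-TZVP//B3LYP-D3(BJ)/def2-SVP in the gas phase.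

What lies between those ends? The path has a single stage, and its transition state carries a single imaginary frequency of 472i cm-1. We watch the atoms move in that mode: of the stretching of the two forming and breaking bonds in the imaginary mode, Si3-C5 makes up 69%.

Now for the geometry, taken one bond at a time. We start at the carbon that silicon leaves. The optimised structures have an Si3-C5 distance of 1.90 Å at the reactant end of the path and an Si3-C5 distance of 2.24 Å at the transition state. The forecast of 2.25 Å for Si3-C5 came out 0.01 Å too long, which counts as a hit.

Next comes the oxygen where silicon arrives. The path closes on an Si3-O1 distance of 1.68 Å at the product end of the path, and the bond in the making stands at an Si3-O1 distance of 1.91 Å at the transition state. The forecast of 2.02 Å for Si3-O1 came out 0.11 Å too long, which counts as a hit.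

That leaves the electrons, and we define our terms for them. By bond order is meant the Wiberg bond order in the IAO basis, by charge the IAO charge, at B3LYP-D3(BJ)/def2-SVP.

We take the three atoms in turn, each at both places. On silicon we set a charge of 0.64 e on Si3 at the reactant end of the path beside a charge of 0.76 e on Si3 at the transition state. For the oxygen the pair is a charge of -0.41 e on O1 at the reactant end of the path and a charge of -0.51 e on O1 at the transition state. The methylene carbon has a charge of -0.57 e on C5 at the reactant end of the path and a charge of -0.53 e on C5 at the transition state.

Now the bonds themselves. Around silicon the structure shows Si3-O1 with a bond order of 0.46 and Si3-C5 with a bond order of 0.43. Along the carbon and oxygen atoms it shows C5-C9 with a bond order of 1.33 and C9-O1 with a bond order of 1.33.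

We can also put each bond on a scale from one end of the path to the other. Si3-O1 stands at 57% of its change in bond order, and Si3-C5 stands at 53% of its change in bond order. On average the two forming and breaking bonds stand at 55% of their change in bond order. Alongside these stands a synchronicity of 0.97 at the transition state.

Where does that put the transition state on the path? The blind forecast that the transition state would be central holds: this is a central transition state.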